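Three groups stand at the reacting atoms of `Fc1cccc([C:2]#[N+:8][O-:3])c1.C[C:4]#[C:9]C=O>>C[c:4]1[c:2](-c2cccc(F)c2)[n:8][o:3][c:9]1C=O`: a fluorophenyl ring on C2, a methyl group on C4 and a formyl group on C9. As drawn, from left to right, this step is a 1,3-dipolar cycloaddition of a nitrile oxide to an alkyne.

The molecule on the left, `[O-:3][N+:8]#[C:2]c1cccc(F)c1`, is the nitrile oxide: a benzene ring with a fluorine meta to the ring carbon that carries C2. C2 is joined by a triple bond to N8, which has a formal plus charge, and N8 has a single bond to O3, which has a formal minus charge. Its partner, `C[C:4]#[C:9]C=O`, is a chain of four carbons with the triple bond between C4 and C9. The methyl carbon is bonded to C4, and the aldehyde carbon, with its hydrogen and its double-bonded oxygen, is bonded to C9. Neither alkyne carbon bears a hydrogen.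

The product, `C[c:4]1[c:2](-c2cccc(F)c2)[n:8][o:3][c:9]1C=O`, is an isoxazole, a five-membered ring made up of C2, N8, O3, C9 and C4, and it has no formal charges. Two bonds are new on the product side: C2-C4 joins the nitrile oxide carbon to the alkyne carbon with the methyl group, and O3-C9 joins the oxygen to the alkyne carbon with the formyl group. No pair of atoms bonded on the left has come apart on the right. Written with alternating bonds, the ring has a double bond at C2-N8 and another at C4-C9, each of them a triple bond on the left.

The energies are electronic, in the gas phase; one set of geometries, optimised at B3LYP-D3(BJ)/def2-SVP, serves both levels; a reaction energy is the difference between the separate, relaxed molecules of the two sides. This step's reaction energy is -81.0 kcal/mol at B3LYP-D3(BJ)/def2-SVP and -74.0 kcal/mol at B3LYP-D3(BJ)/def2-TZVP, a shift of +7.0 kcal/mol. Among the 373 steps counted for this class, the shift has its median at +6.4 kcal/mol; +5.4 kcal/mol to +7.6 kcal/mol holds eight of ten; this step is among those counted and lies inside that span. For a further step of this class, its reaction energy at B3LYP-D3(BJ)/def2-SVP plus 6.4 kcal/mol stands for the one at B3LYP-D3(BJ)/def2-TZVP, usually to within 1.2 kcal/mol (how far that span reaches from its median); the margin tells how well the one level can stand in for the other in this class, not how accurate either is. Worked on this step, -81.0 kcal/mol plus 6.4 kcal/mol makes -74.6 kcal/mol; the calculation at B3LYP-D3(BJ)/def2-TZVP has -74.0 kcal/mol, a gap of 0.6 kcal/mol, inside the margin; if the 6.4 kcal/mol is left out, the gap comes to 7.0 kcal/mol.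

How often such an estimate holds was counted on some computed cases of the class; for further cases it may hold less often.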